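In `[CH3:1][OH:8].c1ccc(/[N:4]=[CH:3]/c2ccco2)cc1>>[CH2:1]=[O:8].c1ccc([NH:4][CH2:3]c2ccco2)cc1`, C3 of the imine `[CH:3](=[N:4]\c1ccccc1)/c1ccco1` bears a furan ring, attached through the ring carbon next to the furan oxygen, and one hydrogen, while N4 bears a phenyl ring and no hydrogen. The partner on the left, methanol `[CH3:1][OH:8]`, has three hydrogens on C1, H1 among them, and one hydrogen, H8, on O8. As drawn, from left to right, this step is an uncatalysed transfer of two hydrogens from an alcohol to an imine. In the imine, C3 and N4 are joined by a double bond; in methanol, C1 and O8 are joined by a single bond. On the right stand formaldehyde `[CH2:1]=[O:8]` and the amine `c1ccc([NH:4][CH2:3]c2ccco2)cc1`, in which the methylene carbon C3 links the furan ring to N4, and N4 holds the phenyl ring and the former H8. Two bonds are new on the product side: H1-C3 forms at the carbon of the imine, and H8-N4 forms at its nitrogen. Two bonds are gone: H1-C1 breaks at the carbon of methanol, and O8-H8 breaks at its oxygen. The two hydrogens come from adjacent atoms of methanol and end on adjacent atoms of the amine. C1-O8 rises to a double bond, and formaldehyde has two hydrogens on C1 and none on O8. C3-N4 drops to a single bond, and C3 now bears two hydrogens and N4 one. Electronic energies in the gas phase are used throughout; by reaction energy is meant the difference between the separate, relaxed molecules of the two sides; both levels are run on one set of geometries, from B3LYP-D3(BJ)/def2-SVP. For this step the calculation gives a reaction energy of 0.3 kcal/mol at B3LYP-D3(BJ)/def2-SVP and of 2.9 kcal/mol at B3LYP-D3(BJ)/def2-TZVP, a shift of +2.6 kcal/mol. In this class, with 168 steps counted, the shift has a median of +2.1 kcal/mol, eight of ten from +1.2 kcal/mol to +3.2 kcal/mol; this step is among those counted and lies inside that span. For a further step in this class, add 2.1 kcal/mol to its reaction energy at B3LYP-D3(BJ)/def2-SVP to estimate the one at B3LYP-D3(BJ)/def2-TZVP, with a margin of 1.1 kcal/mol (how far the span above reaches from its median); that margin is on the change of level alone. For this step the rule yields 0.3 kcal/mol plus 2.1 kcal/mol, that is 2.4 kcal/mol; the calculation at B3LYP-D3(BJ)/def2-TZVP has 2.9 kcal/mol, 0.5 kcal/mol away, inside the margin.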